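At the reactant end of the path, before any bond has started to change, the step as drawn is `C[Si:6](C)(C)[C@H:1]1[CH:3]=[CH:7][CH:9]=[C:4]1C(=O)C(F)(F)F>>C[Si:6](C)(C)[C@@H:3]1[CH:1]=[C:4](C(=O)C(F)(F)F)[CH:9]=[CH:7]1`.

The step drawn here, read from left to right, is a [1,5]-sigmatropic shift of a silyl group around a cyclopentadiene ring.

What is the molecule at this end? It is a cyclopentadiene, a five-membered carbon ring with two double bonds. One ring atom, C1, is saturated. It carries a hydrogen and the trimethylsilyl group, whose silicon atom is Si6. From C1 the ring runs through C3, C7, C9 and C4 and back to C1. The double bonds are C3-C7 and C9-C4.

What sits on these atoms and beside them? Si6 bears three methyl groups besides its bond to C1. C3, C7 and C9 each bear one hydrogen. C4 bears the trifluoroacetyl group, a carbonyl carbon joined to a trifluoromethyl group. C1 has two ring neighbours, C3 and C4. On one side of the silicon-bearing carbon, then, stands the carbon with the trifluoroacetyl group, and on the other side a carbon with a hydrogen and no other group.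

Which bonds form and which break? One bond forms and one breaks, and both belong to Si6. Si6-C1 breaks. Si6-C3 forms. The silyl group thus passes from C1 to its ring neighbour C3.

What happens to the ring bonds in the same step? C3-C7 drops to a single bond, and C9-C4 drops to a single bond. C1-C4 rises to a double bond, and C7-C9 rises to a double bond.

What stands at the product end? The product is again a cyclopentadiene and an isomer of the reactant. Now C3 is the saturated ring atom, carrying its hydrogen and the trimethylsilyl group. C1 keeps its hydrogen and is doubly bonded to C4. C4 keeps the trifluoroacetyl group, and C1 now stands between C4 and the silicon-bearing carbon. The three methyl groups on Si6 and the whole trifluoroacetyl group come through the step unchanged.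

A bond's progress is the share made of its change in Wiberg bond order from end to end of the path; the energies, electronic, in the gas phase, at B3LYP-D3(BJ)/def2-SVP, count from the minimum at the reactant end of the path. 9.7 kcal/mol is the barrier, -0.6 kcal/mol the reaction energy. At the saddle point Si6-C3 measures 2.27 Å (bond order 0.33) and Si6-C1 measures 2.22 Å (bond order 0.38). There the two forming and breaking bonds have come 47% of their way on the mean; in its class, 152 steps computed alike, the median is 51% and eight of ten lie between 49% and 54%: this step lies under the lower end of that span. Up to a reaction energy of +1.4 kcal/mol, their median, these steps make up the half with the lower reaction energies, with saddle points at a median of 50%; the other half at 52%: in this class the bonds have come less far at the saddle points of the steps with the lower reaction energies; this step is of the half with the lower reaction energies. From class to class: of the 87 classes computed alike, the third whose median reaction energies are the most downhill (-107.9 kcal/mol to -31.5 kcal/mol) has its classes' saddle points at a median of 27%, the middle third 39%, the third at the uphill end (-9.5 kcal/mol to +39.7 kcal/mol) 51%; this step's class, at +1.4 kcal/mol, is of the last third; for related steps textbooks know this direction, the more downhill the earlier the saddle point, as the Hammond postulate. On a next step of this step's class allow for 3 points to either side of the class's median: eight of ten or more of its steps lie within that; less far the lower that next step's reaction energy.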